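Which bonds are made and broken in the step `[BH3-:9][NH3+:6].C/[N:8]=[CH:7]/c1cccc(OC(F)(F)F)c1>>[BH2:9][NH2:6].C[NH:8][CH2:7]c1cccc(OC(F)(F)F)c1`, and what is each molecule on its two sides?

As drawn, from left to right, this step is a transfer of two hydrogens from an amine borane to an imine.

H6-N8 forms, and H9-C7 forms. H6-N6 breaks, and B9-H9 breaks. C7-N8 drops to a single bond.

The left side holds two molecules. The amine borane `[BH3-:9][NH3+:6]`, ammonia borane, is a boron atom, B9, joined to a nitrogen atom, N6, with three hydrogens on each; H9 is one of those on B9, and H6 is one of those on N6. As drawn, B9 bears a formal negative charge and N6 a formal positive charge. The imine `C/[N:8]=[CH:7]/c1cccc(OC(F)(F)F)c1` has its double bond between N8 and C7. A methyl group sits on N8, and C7 bears a benzene ring with a trifluoromethoxy group meta to C7.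

On the right stand aminoborane, `[BH2:9][NH2:6]`, and the secondary amine `C[NH:8][CH2:7]c1cccc(OC(F)(F)F)c1`. In the aminoborane, B9 and N6 each bear two hydrogens and carry no formal charge. In the secondary amine, N8 now carries the former H6, and C7 is a methylene carbon that carries the former H9 beside the hydrogen it had in the imine.

For both reaction energies the reactant side's energy is taken off the product side's: a difference between the separate, relaxed molecules of the two sides; the class is one in which two molecules become two others; energies, geometries and harmonic frequencies alike come from B3LYP-D3(BJ)/def2-SVP, gas phase. This step has an electronic reaction energy of -23.9 kcal/mol; with zero-point energy it stands at -22.4 kcal/mol: a correction of +1.5 kcal/mol. The correction is a change in zero-point energy, the energy that every vibration keeps even at absolute zero: the product side's less the reactant side's. Class aside, over 2,071 computed steps in which two molecules become two others, none larger than 23 non-hydrogen atoms, +1.2 kcal/mol is the median correction, and from -0.2 kcal/mol to +1.8 kcal/mol lie four in five; for a step whose class is not counted, that gives: electronic reaction energy plus 1.2 kcal/mol, margin 1.4 kcal/mol. A step run backwards has the opposite correction, though, so that estimate holds only for steps like those counted. Narrowed to this class (127 counted steps) the median correction is +1.7 kcal/mol and four in five fall between +1.3 kcal/mol and +2.1 kcal/mol; this step's own correction lies inside that range. With the class known, add 1.7 kcal/mol to a further step's electronic reaction energy to get the one with zero-point energy, with a margin of 0.4 kcal/mol (how far that range reaches from its median); what the margin covers is the correction's spread, not the error of a reaction energy. For this step the coarser estimate is -22.7 kcal/mol, the computed value -22.4 kcal/mol: 0.3 kcal/mol away, inside the coarser rule's margin of 1.4 kcal/mol. With the class known, -23.9 kcal/mol plus 1.7 kcal/mol comes to -22.2 kcal/mol, which leaves 0.2 kcal/mol to the computed -22.4 kcal/mol, inside the class's margin of 0.4 kcal/mol; here the class's rule comes nearer.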